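Look at the reactant `[H]/N=[C:6]1\[NH:7][C:8]1(CC)[CH2:4]N` as drawn. It holds a ring of three atoms: C6, N7 and C8. C6 carries an imino group outside the ring. N7 carries one hydrogen. C8 carries an ethyl group and the aminomethyl carbon C4. The product `[H]/N=[C:6]([CH2:4]N)/[C:8](CC)=[N:7]\[H]` is an open chain in which C6 and C8 remain neighbours and each is doubly bonded to a nitrogen.

Setting the two drawings side by side gives the list of changes. C6-N7 breaks, so the ring is gone in the product. C4-C8 breaks and C4-C6 forms, so the aminomethyl group sits on the neighbouring carbon in the product. C8-N7 rises to a double bond. The four reacting atoms C4, C6, N7 and C8 make up a ring of four atoms at the saddle point.

What would one expect from the drawings alone? The forecaster reasoned that moving a saturated carbon from one carbon to its neighbour is costly in itself, and it thought that opening the small ring would pay back only part of that cost. It reasoned that the imino nitrogen on C6 should steady the electron deficiency that develops there as N7 departs, and that the ethyl group on C8 should help the new imine. The forecaster pictured C4 bridging C8 and C6 at the saddle point, with the new bond expected to be long. It thought that the ring bond C6-N7 was the weak one whose cleavage drives the step, so that this bond should be well stretched and should have changed more than C4-C6.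

Now the geometry. The calculation places lengths of 2.35 Å for C4-C6 and 1.93 Å for C4-C8 and 2.40 Å for C6-N7 at the transition state. On the forming bond: the forecast of 2.20 Å for C4-C6 was 0.15 Å too short, which counts as a hit. On the ring bond: the forecast of 2.00 Å for C6-N7 was 0.40 Å too short.

Lengths alone do not say what share of its change each bond has made, and for that the bond orders are needed. A word on what they are: bond orders are Wiberg bond orders in the IAO basis and charges are IAO charges, at B3LYP-D3(BJ)/def2-SVP on the data set's geometries. By the calculation, C6-N7 has made 79% of its change in bond order at the transition state, and C4-C6 has made 21% of its change in bond order. The bond that C4 gives up sits between them: C4-C8 has made 52% of its change in bond order. On the ring bond and the new bond: the blind forecast that C6-N7 would be further along than C4-C6 at the transition state holds: C6-N7 is further along than C4-C6 at the transition state. The fourth bond has moved as well, and the calculation gives a bond order of 1.41 for C8-N7 at the transition state. How evenly do the changes run? The calculation gives a synchronicity of 0.71 at the transition state, and the three forming and breaking bonds have made 51% of their change in bond order on average at the transition state.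

Where does the charge sit while N7 is parted from C6? The calculation puts -0.62 e on N7 and 0.18 e on C6.

That leaves the energies, and the convention comes before them: energies are given in electronic energy at B3LYP-D3/TZVP in the gas phase, unless something else is named, and a barrier is counted from the reactant as the data set optimised it on its own. The RGD1 data set gives the energies, at B3LYP-D3/TZVP; ours, on the set's geometries, are the bond orders and charges, at B3LYP-D3(BJ)/def2-SVP; the set assigned the saddle point to this reaction with a trained classifier, and it reports no path followed from it at a DFT level. For the climb the calculation gives a 52.2 kcal/mol barrier in electronic energy at B3LYP-D3/TZVP in the gas phase (above the reactant as the data set optimised it on its own). On the height: the blind forecast of 45.0 kcal/mol for the barrier in electronic energy at B3LYP-D3/TZVP in the gas phase (above the reactant as the data set optimised it on its own) was 7.2 kcal/mol too low. For the two sides the calculation gives a reaction energy in electronic energy at B3LYP-D3/TZVP in the gas phase (between the molecules of the two sides, each as the data set optimised it on its own) that comes to -23.2 kcal/mol. For the way back it gives a reverse barrier in electronic energy at B3LYP-D3/TZVP in the gas phase (above the product as the data set optimised it on its own) that comes to 75.4 kcal/mol.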